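Here is the step: `Cc1[nH]c2ccccc2c1[C:5](CSc1nncn1C(C)C)=[O:2].[IrH+:4]<-1<-2<-3<-4<-5([N:3](S(=O)(C)=O)CC[NH2:7]1)<-[cH]1[cH]5[cH]2[cH-]3[cH]14>>Cc1[nH]c2ccccc2c1[C@@H:5](CSc1nncn1C(C)C)[OH:2].[Ir+:4]1<-2<-3<-4<-5([N:3](S(=O)(C)=O)CC[NH:7]1)<-[cH]1[cH]5[cH]4[cH-]3[cH]21`. As the drawing has it, C5-H4 and O2-H7 form, and Ir4-H4 and N7-H7 break. What happens here is a transfer of two hydrogens, one from iridium and one from nitrogen, to a carbonyl group. In the starting form C5 holds O2, an indole ring bearing a methyl group, and a methylene whose sulfur links to a triazole ring with an isopropyl group on its nitrogen. At the start Ir4 bears cyclopentadienyl and a mesylated ethylenediamine. Ir4 also holds H4, while N7, joined to N3 through an ethane chain, holds H7 and the sulfonyl group sits on N3. The source of both energies and geometries is a neural network potential, OrbMol v2. The whole is neutral, as the charges drawn on the metal and on its ring cancel. The two molecules form one complex at the start and at the end. The aromatic ring on C5 faces the ring ligand of Ir4, and the opposite arrangement was not computed.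

The forecaster had the drawing, the kind of step, the method and a note on the starting form, but no number. The forecaster took the step as one concerted, asynchronous, outer-sphere event, with H4 travelling to C5 ahead of H7 travelling to O2, because the hydrogen bond from N7-H7 to O2 already polarised the carbonyl before the saddle point. It reasoned that the bare ring ligand, lacking the electron-releasing methyl groups of its permethylated relative, and the mesyl group on N3 both made H4 less hydridic, yet both also made H7 more acidic, which partly compensated. It judged the carbonyl a poor acceptor, as the indole nitrogen pushed electron density through the ring into C5 and gave it vinylogous amide character, while the sulfur-bearing methylene offered only slight inductive activation. The indole had to give up this conjugation as C5 pyramidalised, which in its view raised the barrier and pushed the saddle point later. It credited the aromatic ring against the ring ligand with a stabilising contact along the whole path, and judged that enough to lower the barrier modestly. In the product it saw an unsaturated amido iridium centre, partly stabilised by nitrogen donation, with an alcohol still hydrogen-bonded to it, and the lost conjugation made the step uphill in its judgement.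

The energies open the account. OrbMol v2 aims to copy ωB97M-V/def2-TZVPD, and a small network taught at that level on like steps corrected the electronic energies. Zero-point energy is left out of the electronic energies, while a hydrogen moves in this step. Barriers count from the starting form, in gas-phase electronic energy. The step faces a 28.2 kcal/mol barrier. One conformer and arrangement of the partners was followed, and a lower one may exist. The forecast of 13.0 kcal/mol for the barrier lay 15.2 kcal/mol too low. The step ends 10.1 kcal/mol above its start. The guess for the end minus the start, 6.0 kcal/mol, was 4.1 kcal/mol too low.

The geometry comes next, beginning with the moving hydrogens. The hydride still bridges metal and carbon at the saddle point, nearer to carbon, while the proton is on the move. Ir4-H4 is 1.58 Å in the starting form and 1.96 Å at the top of the barrier. The guess for Ir4-H4 at the transition state, 1.76 Å, proved 0.20 Å too short. C5-H4 passes from 1.25 Å at the top of the barrier to 1.09 Å in the final form. On C5-H4 in the transition state the forecaster gave 1.50 Å, which is 0.25 Å too long. The angle Ir4-H4-C5 is 143° at the top of the barrier. N7-H7 is 1.02 Å in the starting form and 1.14 Å at the top of the barrier. O2-H7 is 0.97 Å in the final form. The saddle-point length of O2-H7 is left out, as the method fixes it less well. The heavy atoms complete the picture. At the top of the barrier O2-C5 measures 1.32 Å; it is 1.22 Å in the starting form and 1.42 Å in the final form. Ir4-N7 measures 2.10 Å at the top of the barrier, against 2.12 Å in the starting form and 1.94 Å in the final form. Ir4-N3 goes from 2.10 Å through 2.07 Å at the top of the barrier to 2.03 Å. Just this step of the cycle was computed.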